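Student: How high is the barrier when these two molecules swap a hydrogen and an amino group to join their carbons, and what does the transition state look like?

Tutor: Let us begin where a forecaster began who saw only the drawn structures. The forecaster thought at once of a small ring in which all the changing bonds would have to be handled in a single compact arrangement. The forecaster reasoned that two neutral, closed-shell molecules exchanging single bonds in this way should pay dearly. It reasoned that the hydrogen on the imine carbon should be reluctant to move as a hydride. The forecaster judged the amino group a poor leaving group, because its lone pair was thought to be tied into the neighbouring double bond. The forecaster therefore expected a high barrier. The forecaster argued that the bonds made should repay about what the bonds lost cost, so that the transition state should sit near the middle of the path. For the geometry it expected the new carbon-carbon contact to be long but already engaged, and it expected the travelling hydrogen to hang between its two heavy atoms with the new bond to nitrogen still stretched.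

Now the structures themselves, and then the calculation. To fix the names, partner A is `[H]/N=[CH:7]\C`, which bears H7 and C7, and partner B is `[H]/N=[C:9](\C)[NH2:2]`, which bears N2 and C9. Reading the drawing, C7-H7 breaks and C9-N2 breaks, while C9-C7 forms and N2-H7 forms, which sets ammonia free beside `[H]/N=[C:7](C)/[C:9](C)=N/[H]`. At the saddle point the reacting atoms C7, H7, N2 and C9 make a ring of four atoms.

Take the carbon-carbon contact to start with. The optimised saddle point has a C9-C7 distance of 2.26 Å at the transition state, against a C9-C7 distance of 1.51 Å at the product end of the path. On this length, the blind forecast of 2.05 Å for C9-C7 at the transition state came out 0.21 Å too short.

Next, the hydrogen in flight. The same structure shows an N2-H7 distance of 1.09 Å and a C7-H7 distance of 1.80 Å. The forecast of 1.35 Å for N2-H7 came out 0.26 Å too long. The leaving group's bond stands at a C9-N2 distance of 1.52 Å, and it began with a C9-N2 distance of 1.38 Å at the reactant end of the path.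

How far has each bond come? A word on the measure: bond orders are Wiberg bond orders in the IAO basis and charges are IAO charges, at B3LYP-D3(BJ)/def2-SVP. For the hydrogen transfer, C7-H7 has made 83% of its change in bond order at the transition state, and N2-H7 has made 72% of its change in bond order. For the two bonds at C9, C9-C7 has made 29% of its change in bond order, and C9-N2 has made 27% of its change in bond order. Over the whole ring, the four forming and breaking bonds have made 53% of their change in bond order on average. As to where the saddle point lies, the blind forecast that the transition state would be central holds: this is a central transition state.

Along the path itself, the path runs in one stage, and along the path C7-H7 and N2-H7 change together. In addition, along the path C7-H7 changes before C9-N2.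

Now we need energies, and a convention for them: energies are given in electronic energy at M06-2X/def2-TZVP//B3LYP-D3(BJ)/def2-SVP in the gas phase, unless something else is named, and a barrier is counted from the separated molecules. It helps to ask what each molecule pays to reach its shape at the saddle point. Here the electronic distortion energy of partner A at B3LYP-D3(BJ)/def2-SVP in the gas phase, 67.0 kcal/mol, is larger than that of partner B, 18.2 kcal/mol. Set against these costs is an electronic interaction energy of -15.6 kcal/mol between the two distorted partners at the transition state at B3LYP-D3(BJ)/def2-SVP in the gas phase. The two sides of the reaction are separated by a reaction energy of -0.6 kcal/mol in electronic energy between the separate, relaxed molecules of the two sides at M06-2X/def2-TZVP//B3LYP-D3(BJ)/def2-SVP in the gas phase. That leaves your main question, the height of the climb. The calculation finds a 75.3 kcal/mol barrier in electronic energy above the separated molecules at M06-2X/def2-TZVP//B3LYP-D3(BJ)/def2-SVP in the gas phase. Regarding that height, the blind forecast of 58.0 kcal/mol for the barrier in electronic energy above the separated molecules at M06-2X/def2-TZVP//B3LYP-D3(BJ)/def2-SVP in the gas phase came out 17.3 kcal/mol too low.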